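The forecaster in this case could see the two structures, the bonds that change, the level and the medium; it could see no number of the calculation. The step as drawn is `O=c1o[cH:8][cH:2][c:6](-c2ccccc2)[cH:4]1.CO[C:5]#[CH:7]>>CO[C:5]1=[CH:7][C@@H:4]2C(=O)O[C@H:8]1[CH:2]=[C:6]2c1ccccc1`. The step drawn here, read from left to right, is a Diels-Alder reaction of a 2-pyrone with an alkyne. Partner A is `O=c1[cH:4][c:6](-c2ccccc2)[cH:2][cH:8]o1`, which bears C2, C4, C6 and C8, and partner B is `[CH:7]#[C:5]OC`, which bears C5 and C7.

In partner A, the four carbons C8, C2, C6 and C4 run in sequence around the ring. C8 is bonded to the ring oxygen, C4 is next to the carbonyl carbon, and the phenyl group stands on C6. In partner B, the methoxy group stands on C5, and C7 is the terminal carbon. Two new bonds form, C4-C7 and C8-C5. C4-C6 and C2-C8 drop to single bonds, and C6-C2 rises to a double bond. C7-C5, a triple bond in partner B, is drawn as a double bond in the product.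

From these structures the forecaster reasoned that the carbonyl and the ring oxygen would leave the pyrone electron-poor. It reasoned that the methoxy group would push density toward C7, and that C7 would be the most nucleophilic site of the alkyne. C5 would have to reach C8, and the forecaster judged that contact the less favourable one because both carbons would be electron-poor. It expected C4-C7 to be the shorter forming bond at the saddle point, with C8-C5 clearly the longer of the two. The forecaster argued that an alkyne would be a poorer partner than an alkene because its new bonds would have to form from a linear geometry. It reasoned that the pyrone would have to give up some ring conjugation on the way. The forecaster judged that both costs would enter the barrier. The forecaster pictured neither forming bond close to its final length and both inside van der Waals contact. It concluded that the transition state would be central along the path.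

The calculation locates a saddle point with a single imaginary frequency of 513i cm-1. The optimised structure has C4-C7 measuring 2.30 Å at the transition state. The forecast of 2.15 Å for C4-C7 came out 0.15 Å too short, which counts as a hit. The same structure shows C8-C5 measuring 2.20 Å. The forecast of 2.45 Å for C8-C5 came out 0.25 Å too long. The expectation that C4-C7 would be the shorter forming bond at the saddle point does not hold: C8-C5 is the shorter of the two. The path ends with C4-C7 measuring 1.53 Å at the product end of the path and C8-C5 measuring 1.52 Å. The motion across the saddle point divides in this way: C4-C7 makes up 40% of the stretching of the two forming bonds in the imaginary mode, and C8-C5 makes up 60% of the stretching of the two forming bonds in the imaginary mode.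

The next question is the cost of reaching this structure. Barriers are counted from the complex of the two partners; unless something else is named they are given in enthalpy, in the gas phase, at ωB97M-V/def2-TZVP//B3LYP-D3(BJ)/def2-SVP. A breakdown into distortion and interaction comes from the separated molecules: the 17.1 kcal/mol of electronic energy to distort partner A, the 14.0 kcal/mol of electronic energy to distort partner B and the electronic interaction energy of -13.2 kcal/mol between them add up to the barrier of 17.9 kcal/mol in electronic energy above the separated molecules at B3LYP-D3(BJ)/def2-SVP in the gas phase. Of the two partners, the electronic distortion energy of partner B at B3LYP-D3(BJ)/def2-SVP in the gas phase, 14.0 kcal/mol, is smaller than that of partner A, 17.1 kcal/mol. For the step as a whole, the calculation arrives at a 26.7 kcal/mol barrier in enthalpy above the complex of the two partners at ωB97M-V/def2-TZVP//B3LYP-D3(BJ)/def2-SVP in the gas phase. The blind forecast of 24.0 kcal/mol for the barrier in enthalpy above the complex of the two partners at ωB97M-V/def2-TZVP//B3LYP-D3(BJ)/def2-SVP in the gas phase came out 2.7 kcal/mol too low. The step carries a reaction energy of -41.7 kcal/mol in enthalpy between the minima at the two ends of the path at ωB97M-V/def2-TZVP//B3LYP-D3(BJ)/def2-SVP in the gas phase.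

There remains the question of where on the path the saddle point stands. Bond orders are Wiberg bond orders in the IAO basis and charges are IAO charges, at B3LYP-D3(BJ)/def2-SVP. The forming bonds show a bond order of 0.30 for C4-C7 at the transition state and a bond order of 0.31 for C8-C5. The ring of partner A has a bond order of 1.37 for C6-C2, a bond order of 1.38 for C4-C6 and a bond order of 1.41 for C2-C8. Partner B has a bond order of 2.36 for C7-C5. In terms of progress, C4-C7 has covered 30% of the way to its product bond order, and C8-C5 has covered 32% of the way to its product bond order. The two forming bonds have made 31% of their change in bond order on average. The calculation assigns a synchronicity of 0.97 at the transition state. At the transition state, C8-C5 and C4-C7 are about equally far along. Along the path the bonds change in one stage. The blind forecast that the transition state would be central does not hold: the saddle point is early.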